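The forecaster could see the structures and the bonds that change, and could see no number. The drawing runs `CC/[CH:6]=[CH:2]/[CH2:9][B:1](OC)OC>>CC[C@H:6]([CH:2]=[CH2:9])[B:1](OC)OC`. The step drawn here, read from left to right, is a 1,3-borotropic shift of an allylboron compound. B1 carries two methoxy groups and starts on C9. C6 bears the ethyl group and is joined to C2 by the double bond. The B1-C6 bond forms and the B1-C9 bond breaks. C9-C2 rises to a double bond, and C2-C6 drops to a single bond. All of that is plain from the drawing. What stays hidden is the cost of this change, the distances at the top of the climb, and how the change is shared out between the bonds.

The forecaster reasoned that boron would have to reach across to C6 with its empty orbital. It reasoned that the two methoxy groups would feed lone-pair density into that orbital and leave boron a poor electrophile. It expected the four-center geometry of the transition state to add to the cost. The forecaster judged the barrier from those two things. The forecaster reasoned that the symmetry of the shift would keep the transition state central. It pictured boron bridging C9 and C6 with both contacts long and partial. The two boron-carbon distances were expected to be close, with B1-C6 marginally longer than B1-C9.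

What would have to be known to check all this? The energies come first. Unless the sentence names something else, read every energy as enthalpy at ωB97M-V/def2-TZVP on geometries from B3LYP-D3(BJ)/def2-SVP in the gas phase and every barrier as measured from the minimum at the reactant end of the path. How do the two ends of the path compare? The calculation gives a reaction energy of -3.4 kcal/mol at ωB97M-V/def2-TZVP//B3LYP-D3(BJ)/def2-SVP in the gas phase, in enthalpy, between the minima at the two ends of the path. And how high is the climb between them? The path runs over a 31.5 kcal/mol barrier at ωB97M-V/def2-TZVP//B3LYP-D3(BJ)/def2-SVP in the gas phase, in enthalpy, above the minimum at the reactant end of the path. The blind forecast of 35.0 kcal/mol for the barrier in enthalpy above the minimum at the reactant end of the path at ωB97M-V/def2-TZVP//B3LYP-D3(BJ)/def2-SVP in the gas phase turned out 3.5 kcal/mol too high.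

Does the path pause anywhere on the way? The path has a single stage.

What of the distances at the top of that climb? For the bond that breaks, the optimised structures put a B1-C9 distance of 1.59 Å at the reactant end of the path beside a B1-C9 distance of 1.86 Å at the transition state. The forecast of 2.15 Å for B1-C9 turned out 0.29 Å too long. For the bond that forms, the computed pair is a B1-C6 distance of 1.59 Å at the product end of the path and a B1-C6 distance of 1.83 Å at the transition state. The forecast of 2.20 Å for B1-C6 turned out 0.37 Å too long.

Distances alone leave open how the electrons are shared, so two further questions remain: where the charge sits, and how far each bond has come. Charges are IAO charges and bond orders are Wiberg bond orders in the IAO basis, at B3LYP-D3(BJ)/def2-SVP. Boron and the two end carbons come in turn. The calculation pairs a charge of 0.50 e on B1 at the reactant end of the path with a charge of 0.48 e on B1 at the transition state. Next come a charge of -0.40 e on C9 at the reactant end of the path and a charge of -0.36 e on C9 at the transition state. Then a charge of -0.15 e on C6 at the reactant end of the path stands beside a charge of -0.19 e on C6 at the transition state.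

And the bonds themselves? Those to boron stand at a B1-C6 bond order of 0.54 and a B1-C9 bond order of 0.52. The carbon chain carries a C9-C2 bond order of 1.29 and a C2-C6 bond order of 1.27. How much of the whole change is that? B1-C6 has made 58% of its change in bond order, and B1-C9 has made 46% of its change in bond order. The two forming and breaking bonds have made 52% of their change in bond order on average.

One question is left: where on the path does the transition state lie? The blind forecast that the transition state would be central holds: the transition state is central. A path's ends need not be the lowest conformers: between the lowest located minima of the two sides, ωB97M-V/def2-TZVP gives an electronic reaction energy of +2.2 kcal/mol, so the reaction as a whole is uphill.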